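You want the bonds that have to be made and broken, named by their atom labels, and for that you need the reaction as drawn: `C[Si](C)(C)C[C:9]([N-:5][N+:2]#[C:6]C)=[O:7]>>C[Si](C)(C)C[c:9]1[n:5][n:2][c:6](C)[o:7]1`. The step drawn here, read from left to right, is a ring closure of an N-acyl nitrile imine to a 1,3,4-oxadiazole. So what has to be made? C6-O7 forms, and it is the one new bond of the step. What has to be broken? No bond breaks outright: the other three changes are changes of order between atoms that stay bonded. C9-O7 drops to a single bond. N5-C9 rises to a double bond. C6-N2, a triple bond as drawn on the left, is a double bond as drawn on the right.

Now take the reactant atom by atom. What do you have on the left? An open chain with no ring in it. At one end stands a silicon atom with three methyl groups, joined through a methylene carbon to C9. C9 is a carbonyl carbon, double-bonded to O7 and single-bonded to N5. N5 carries a formal negative charge and is joined to N2. N2 carries a formal positive charge and is triple-bonded to C6, and C6 bears a methyl group. The molecule is neutral overall, with its two formal charges on neighbouring nitrogens. Is there a hydrogen on O7, N5 or N2? None of the three bears one. Does anything enter or leave? No: both sides hold the same atoms.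

What is new on the right is a five-membered ring of one oxygen, two nitrogens and two carbons, and no formal charge remains. C6 keeps its methyl group and now bears O7 as well, while C9 keeps its methylene carbon with the silicon group on it.

B3LYP-D3(BJ)/def2-SVP for energies, geometries and harmonic frequencies alike, an ideal gas at 298.15 K and 1 atm; in this class one molecule passes through the saddle point, and barriers count from the reactant at its lowest located minimum. The Gibbs free energy of activation is the electronic barrier plus the changes in zero-point energy and thermal enthalpy, plus the entropy term, which is minus the temperature times the change in entropy. This reaction's barrier: 6.5 kcal/mol in electronic energy, 6.8 kcal/mol in free energy; the correction is +0.3 kcal/mol. By itself the entropy term is +1.4 kcal/mol: on one molecule's way to the saddle point, translation and nearly all rotation stay as they were. In the 97 reactions counted for this class the median correction is +0.8 kcal/mol, four in five from +0.4 kcal/mol to +1.4 kcal/mol; here it lies under that range. For a further reaction of the class: its electronic barrier plus 0.8 kcal/mol, margin 0.6 kcal/mol: enough in at least four of five counted reactions. 6.5 kcal/mol plus 0.8 kcal/mol makes 7.3 kcal/mol; computed: 6.8 kcal/mol; the gap, 0.5 kcal/mol, lies inside the margin; the margin is the longer of that range's two sides from the median, so a reaction beyond the end nearer the median can still lie inside it.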